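Which bonds have to be made and broken here? Look at the step as drawn: `COC(=O)[C:8]1(C(=O)OC)[CH2:3][N:4]1c1ccccc1>>COC(=O)[C-:8](C(=O)OC)[N+:4](c1ccccc1)=[CH2:3]`. C8-C3 breaks, and N4-C3 rises to a double bond. No new pair of atoms is joined.

Read the left side with me. You see a ring of three atoms: C8, C3 and N4. C8 carries two ester groups, C3 is a methylene, and N4 carries a phenyl group. And the right side? The ring is gone, C3 is a methylene end on N4, N4 has a formal plus charge and C8 a formal minus charge. C8 keeps both ester groups and stays joined to N4.

The step drawn here, read from left to right, is a ring opening of an aziridine to an azomethine ylide.

The saddle point and the minima on both sides were optimised at B3LYP-D3(BJ)/def2-SVP, and every other level here is a single point on those geometries. The level is B3LYP-D3(BJ)/def2-SVP in the gas phase and the energies are given in electronic energy, unless something else is named; a barrier is counted from the reactant at its lowest located minimum.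

So you have two questions. How far does the barrier differ from level to level? And how high is it at each one?

Take the shifts, always starting from the geometry's own level. We begin with the levels that share its basis set. In electronic energy in the gas phase, the change from B3LYP-D3(BJ)/def2-SVP to B3LYP/def2-SVP//B3LYP-D3(BJ)/def2-SVP moves the barrier, counted from the reactant at its lowest located minimum, by 0.4 kcal/mol, which counts as about the same. Next, in electronic energy in the gas phase, the change from B3LYP-D3(BJ)/def2-SVP to ωB97X-D/def2-SVP//B3LYP-D3(BJ)/def2-SVP raises the barrier, counted from the reactant at its lowest located minimum, by 5.5 kcal/mol. Now the basis set changes. In electronic energy in the gas phase, the change from B3LYP-D3(BJ)/def2-SVP to B3LYP-D3(BJ)/6-31G(d)//B3LYP-D3(BJ)/def2-SVP moves the barrier, counted from the reactant at its lowest located minimum, by 1.0 kcal/mol, which counts as about the same.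

What are the barriers themselves? Your starting value is a barrier of 28.1 kcal/mol in electronic energy above the reactant at its lowest located minimum at B3LYP-D3(BJ)/def2-SVP in the gas phase. Keep the same order of levels from here. Next in line stands a barrier of 27.7 kcal/mol in electronic energy above the reactant at its lowest located minimum at B3LYP/def2-SVP//B3LYP-D3(BJ)/def2-SVP in the gas phase. Then comes a barrier of 33.6 kcal/mol in electronic energy above the reactant at its lowest located minimum at ωB97X-D/def2-SVP//B3LYP-D3(BJ)/def2-SVP in the gas phase. The fourth value is a barrier of 29.1 kcal/mol in electronic energy above the reactant at its lowest located minimum at B3LYP-D3(BJ)/6-31G(d)//B3LYP-D3(BJ)/def2-SVP in the gas phase.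

Now set the right side of the drawn step against the left. What does the open form cost at each level? For the geometry's own level, the calculation gives a reaction energy of 5.9 kcal/mol in electronic energy between the separate, relaxed molecules of the two sides at B3LYP-D3(BJ)/def2-SVP in the gas phase. Beside it stands a reaction energy of 6.6 kcal/mol in electronic energy between the separate, relaxed molecules of the two sides at B3LYP/def2-SVP//B3LYP-D3(BJ)/def2-SVP in the gas phase. Then you have a reaction energy of 12.6 kcal/mol in electronic energy between the separate, relaxed molecules of the two sides at ωB97X-D/def2-SVP//B3LYP-D3(BJ)/def2-SVP in the gas phase. The fourth entry is a reaction energy of 6.6 kcal/mol in electronic energy between the separate, relaxed molecules of the two sides at B3LYP-D3(BJ)/6-31G(d)//B3LYP-D3(BJ)/def2-SVP in the gas phase.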